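`c1c2c(c(N)ncc2)cc(C(=O)N[C@@H](C(=O)[N:2]2[CH2:4][CH2:3][N:1]([c:6]3ccnc[cH:5]3)[CH2:8][CH2:7]2)c2ccccc2)c1`

The six-membered ring running C7-C8-N1-C3-C4-N2 is what moves in `c1c2c(c(N)ncc2)cc(C(=O)N[C@@H](C(=O)[N:2]2[CH2:4][CH2:3][N:1]([c:6]3ccnc[cH:5]3)[CH2:8][CH2:7]2)c2ccccc2)c1`. No bond forms or breaks: this is a piperazine ring moving out of its chair. You asked what hangs on that ring, and the answer lies at its two nitrogens. C3 and C8 flank N1, which carries a pyridine ring through N1-C6, with C6 sitting across that ring from its nitrogen. C4 and C7 flank N2, which carries a carbonyl group as part of an amide. That carbonyl leads to a stereocentre bearing a phenyl ring and a second amide, whose own carbonyl sits on an isoquinoline ring system with an amino group. Behind the geometries and energies stands OrbMol v2, a neural network potential. Three questions follow from the drawing. Which shapes does the ring take up? What happens to the bond angles at N1 and N2 along the way? What does the pyridine ring do about N1-C6 at the top? The ring begins as a chair and ends as a boat-like form. The potential aims to copy ωB97M-V in def2-TZVPD. The sum of the three bond angles at N1 is about 345° in the chair, 359° at the top of the barrier and about 355° in the boat-like form. At the top of the barrier the total of the bond angles around N2 comes to 354°; it is about 360° in the chair and about 360° in the boat-like form. The departure from flat about N1-C6 is about 0° at the top of the barrier. Gas-phase electronic energy is meant, measured from the first minimum. The climb reaches a saddle point 3.7 kcal/mol above the start. The barrier rests on one starting conformer. The step ends 1.5 kcal/mol above its start. The far minimum faces a barrier of 2.2 kcal/mol for the way back. This is the first leg of a ring inversion; the way on to the other chair was not computed.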